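A: The forecaster thought at once of a shift around a six-membered array when it saw `F/[CH:4]=[CH:1]/[O:6][CH2:8][CH:9]=[CH2:5]`. The atoms C4, C1, O6, C8, C9 and C5 can be read off the drawing as a chain, with the fluorine on C4 at one end and the terminal methylene C5 at the other.

B: And what does the drawing demand of that chain?

A: C4-C5 forms and O6-C8 breaks. C1-O6 rises to a double bond, and the product `F[C@H:4]([CH2:5][CH:9]=[CH2:8])[CH:1]=[O:6]` carries an aldehyde there. C8-C9 rises to a double bond as well. C4-C1 drops to a single bond, and C9-C5 drops to a single bond.

B: The fluorine is the one substituent. What did the forecaster make of it?

A: The forecaster reasoned that an electronegative atom would be more at ease on a saturated carbon, which C4 was expected to become. It thought that fluorine would make the vinyl ether poorer in electrons, and that this would assist the cleavage of the polarised carbon-oxygen bond. The barrier was therefore expected to lie somewhat below that of the unsubstituted allyl vinyl ether.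

B: And the geometry at the saddle point?

A: The forecaster pictured both bonds as partial, with the carbon-oxygen bond stretched and the carbon-carbon contact expected to be still long. It reasoned that fluorine would draw density from C4 and weaken that end as a nucleophile, so the forecaster expected a carbon-carbon contact somewhat shorter than in the parent case.

B: Where along the way would it put the transition state?

A: The forecaster assumed that the bond orders would change in a balanced way. It judged that the ring would look like neither side, so a central position was its guess.

B: Then to the optimised structure. What shape does the ring take?

A: The reacting atoms form a ring of six atoms in a chair. For the new bond the saddle point shows a C4-C5 distance of 2.34 Å at the transition state, set against a C4-C5 distance of 1.53 Å at the product end of the path.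

B: How does that sit with the forecast?

A: On this contact, the blind forecast of 2.20 Å for C4-C5 at the transition state was 0.14 Å too short, which counts as a hit.

B: And the bond that goes?

A: It starts from an O6-C8 distance of 1.42 Å at the reactant end of the path, and the calculation finds an O6-C8 distance of 1.92 Å at the transition state. The forecast of 1.93 Å for O6-C8 was 0.01 Å too long, which counts as a hit.

B: Lengths say only so much about how far a bond has come. Are there bond orders?

A: There are, and a word on their kind: the charges are IAO charges and the bond orders are of Wiberg's kind, in the IAO basis, at B3LYP-D3(BJ)/def2-SVP. The two bonds that form and break have a bond order of 0.29 for C4-C5 at the transition state and a bond order of 0.44 for O6-C8.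

B: What of the four bonds around them?

A: On the vinyl ether side the structure carries a bond order of 1.39 for C1-O6 and a bond order of 1.46 for C4-C1. On the allyl side it carries a bond order of 1.38 for C8-C9 and a bond order of 1.55 for C9-C5.

B: Expressed as progress?

A: C4-C5 has made 30% of its change in bond order, and O6-C8 has made 53% of its change in bond order. At the transition state, C4-C5 is less advanced than O6-C8. These two bond orders thus change in a less balanced way than the forecaster assumed. The measure of evenness is a synchronicity of 0.72 at the transition state, and along the path the bonds change in one stage.

B: And the mean of the two?

A: On average the two forming and breaking bonds stand at 42% of their change in bond order at the transition state. As to the position, the blind forecast that the transition state would be central holds: the transition state is central.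

B: Do the charges move on the atoms at the two ends?

A: The oxygen goes from O6 with a charge of -0.33 e at the reactant end of the path to O6 with a charge of -0.40 e at the transition state. Its partner goes from C8 with a charge of -0.04 e at the reactant end of the path to C8 with a charge of -0.13 e at the transition state.

B: That leaves the energies. By what convention?

A: By this one: what follows is electronic energy at ωB97M-V/def2-TZVP on geometries from B3LYP-D3(BJ)/def2-SVP in the gas phase wherever nothing else is named, with each barrier counted from the reactant at its lowest located minimum. Across the whole step the calculation gives a reaction energy of -22.1 kcal/mol in electronic energy between the separate, relaxed molecules of the two sides at ωB97M-V/def2-TZVP//B3LYP-D3(BJ)/def2-SVP in the gas phase.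

B: How high is the climb to the chair?

A: The saddle point stands at a barrier in electronic energy above the reactant at its lowest located minimum at ωB97M-V/def2-TZVP//B3LYP-D3(BJ)/def2-SVP in the gas phase that comes to 29.3 kcal/mol. Concerning that height, the blind forecast of 26.0 kcal/mol for the barrier in electronic energy above the reactant at its lowest located minimum at ωB97M-V/def2-TZVP//B3LYP-D3(BJ)/def2-SVP in the gas phase was 3.3 kcal/mol too low.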